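`O=c1o[cH:4][cH:2][cH:1][cH:6]1.CC(C)/[CH:8]=[CH:7]/C>>CC(C)[C@@H:8]1[C@H:6]2C(=O)O[C@H:4]([CH:2]=[CH:1]2)[C@H:7]1C`

`O=c1o[cH:4][cH:2][cH:1][cH:6]1.CS(=O)(=O)/[CH:8]=[CH:7]/C>>CS(=O)(=O)[C@H:8]1[C@@H:6]2C(=O)O[C@@H:4]([CH:2]=[CH:1]2)[C@@H:7]1C`

Taken from left to right as drawn, each of the two reactions is a Diels-Alder reaction of a 2-pyrone with an alkene.

The isopropyl member and the methylsulfonyl member differ in one group, the group on C8: an isopropyl group in the isopropyl member, a methylsulfonyl group in the methylsulfonyl member. On the left-hand side of each reaction stand two molecules. One is the same pyrone in both, whose ring runs from the carbonyl carbon through the ring oxygen to C4, C2, C1 and C6 and back to the carbonyl carbon. The other is an alkene with the double bond C8-C7, carrying a methyl group on C7 and the varied group on C8. On the right-hand side stands one bicyclic molecule. It has two bonds that the left-hand side lacks: C6-C8 and C4-C7 form. The carbonyl carbon and the ring oxygen now bridge C6 and C4. The double bonds at C8-C7, C6-C1 and C2-C4 are gone: each drops to a single bond, and C1-C2 rises to a double bond. The varied group sits directly on an atom whose bonds change: on the left-hand side on the alkene carbon C8, on the right-hand side on C8 as a ring carbon joined to C6 and C7.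

Neither kind of energy has structures of its own: structures and harmonic frequencies are those of B3LYP-D3(BJ)/def2-SVP; the reaction energies compared come from the single level B3LYP-D3(BJ)/def2-SVP, for the gas phase; two reaction energies within 1.0 kcal/mol of each other are too close to call; otherwise the more negative one is named as the lower; either member's reaction energy is a difference between the separate, relaxed molecules of the two sides: right-hand side less left-hand side; the conditions behind a free energy are an ideal gas at 1 atm for each molecule, and 298.15 K; both reactions join two molecules into one; the entropy lost with the free motion of two molecules enters only the free energy, with a plus sign. In electronic energy the isopropyl member shows a reaction energy of -25.2 kcal/mol, the methylsulfonyl member one of -29.1 kcal/mol: the methylsulfonyl member is lower in reaction energy by 3.9 kcal/mol. The isopropyl member's reaction energy in free energy amounts to -5.4 kcal/mol, the methylsulfonyl member's to -10.2 kcal/mol; the methylsulfonyl member's reaction energy is the lower of the two, by 4.8 kcal/mol. The difference, the methylsulfonyl member's reaction energy less the isopropyl member's, is itself a reaction energy: that of a formal exchange, the methylsulfonyl member's reaction run forwards and the isopropyl member's run backwards. As the kind of energy changes, the isopropyl member's reaction energy shifts by +19.8 kcal/mol, the methylsulfonyl member's by +18.9 kcal/mol; the difference was -3.9 kcal/mol and becomes -4.8 kcal/mol: a change of 0.9 kcal/mol. Within the class (168 counted pairs from 123 reactions), signs aside, the median is 18.7 kcal/mol for a reaction energy's shift and 0.3 kcal/mol for a difference's change, and 0.7 kcal/mol bounds the change in eight pairs out of ten; 118 pairs can be ranked in electronic energy, and in free energy the ranking is unchanged in 105, reversed in none and lost, as too close, in 13; this pair was itself counted for the class. Given a further pair from this class, take the difference in free energy to be its value in electronic energy: within 0.7 kcal/mol of that value eight times out of ten; the ranking is kept in 105 of 118 ranked pairs; for a single reaction energy the median shift is 18.7 kcal/mol: at least twice a difference's 0.3 kcal/mol; the accuracy of the harmonic treatment is not what these counts test. Held against that rule, this pair's difference changes by 0.9 kcal/mol, outside the rule's 0.7 kcal/mol; the methylsulfonyl member stays the lower member, in electronic energy and in free energy.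

How often such an estimate holds was counted on some computed cases of the class; for further cases it may hold less often.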